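The problem as it is set. Given the step `C[O:1][C:5]1(O)[CH2:2][CH:6]1[CH:8]=[C:9]=N>>[H]/N=[C:9]([O:1]C)/[CH:8]=[CH:6]\[C:5](O)=[CH2:2]`, how high is the barrier, and how long are C9-O1, C6-C2 and C5-O1 at the transition state? The convention is this: unless something else is named, an energy here is an electronic energy at B3LYP-D3/TZVP in the gas phase, and a barrier is counted from the reactant as the data set optimised it on its own. The saddle point and the energies, at B3LYP-D3/TZVP, come from the RGD1 data set, which assigned the saddle point to this reaction with a trained classifier and reports no path followed from it at a DFT level; ours, on the data set's geometries, are the bond orders and charges, at B3LYP-D3(BJ)/def2-SVP.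

I read the structures. The reactant `C[O:1][C:5]1(O)[CH2:2][CH:6]1[CH:8]=[C:9]=N` is a three-membered carbon ring of C5, C2 and C6. C5 carries a methoxy group through O1 and also a hydroxy group. C6 carries a side chain, C8 and then C9, and C9 is doubly bonded both to C8 and to nitrogen. The product `[H]/N=[C:9](/[CH:8]=[CH:6]\[C:5](=[CH2:2])O)[O:1]C` is an open chain. I commit to the bond list. C9-O1 forms. C6-C2 breaks. C5-O1 breaks. In the drawing, C9-C8 drops to a single bond, C8-C6 rises to a double bond, and C5-C2 rises to a double bond. So the methoxy oxygen changes its carbon partner and the small ring opens. The reacting atoms O1, C5, C2, C6, C8 and C9 form a ring of six atoms at the transition state.

Now, what would one say without a computer? The forecaster reasoned that three electron pairs shift around that six-atom ring in one cyclic event. It reasoned that the opening of the small ring should supply driving force, and that C9 should readily take up the migrating oxygen. The forecaster thought the hydroxy group would support positive character on C5 as O1 leaves. It also reasoned that giving up a bond to an alkoxy oxygen and disturbing the cumulated double bonds should cost something. The forecaster judged the six-atom arrangement on a three-membered ring to be awkward, so it expected a barrier of middling height. For the geometry, the forecaster expected the new carbon-oxygen contact to be somewhat the shorter of the two distances it named, with the ring bond only partly stretched.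

How high is the climb? The calculation gives a barrier of 48.2 kcal/mol in electronic energy at B3LYP-D3/TZVP in the gas phase (above the reactant as the data set optimised it on its own). On the barrier: the blind forecast of 27.0 kcal/mol for the barrier in electronic energy at B3LYP-D3/TZVP in the gas phase (above the reactant as the data set optimised it on its own) was 21.2 kcal/mol too low.

What of the other side? The calculation gives a reaction energy in electronic energy at B3LYP-D3/TZVP in the gas phase (between the molecules of the two sides, each as the data set optimised it on its own) that comes to -23.8 kcal/mol. For the way back it gives a 72.0 kcal/mol reverse barrier in electronic energy at B3LYP-D3/TZVP in the gas phase (above the product as the data set optimised it on its own).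

Now the geometry. The saddle point shows 1.80 Å for C9-O1 and 2.24 Å for C6-C2 and 1.64 Å for C5-O1 at the transition state. On the new carbon-oxygen contact: the forecast of 1.95 Å for C9-O1 was 0.15 Å too long, which counts as a hit. On the ring bond: the forecast of 2.05 Å for C6-C2 was 0.19 Å too short.

How far has each bond changed there? I need a definition: by bond order is meant the Wiberg bond order in the IAO basis, by charge the IAO charge, at B3LYP-D3(BJ)/def2-SVP on the data set's geometries. On the three bonds in turn: C9-O1 has made 44% of its change in bond order at the transition state, C6-C2 has made 54% of its change in bond order, and C5-O1 has made 35% of its change in bond order. On the two that break: the bond order of C6-C2 at the transition state, 0.44, is smaller than that of C5-O1, 0.62. On the whole: the three forming and breaking bonds have made 44% of their change in bond order on average at the transition state, and the saddle point is central.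

Where does the charge sit? The calculation puts 0.38 e on C5 at the transition state and -0.45 e on C2.

Answer: a barrier of 48.2 kcal/mol in electronic energy at B3LYP-D3/TZVP in the gas phase (above the reactant as the data set optimised it on its own); C9-O1 at 1.80 Å and C6-C2 at 2.24 Å and C5-O1 at 1.64 Å at the transition state.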